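`C/[CH:5]=[CH:6]\c1cccc([N+](=O)[O-])c1.C[C:3](=[O:10])[O:7][OH:4]>>C[C@@H:5]1[C@H:6](c2cccc([N+](=O)[O-])c2)[O:4]1.C[C:3]([OH:10])=[O:7]`

`C[Si](C)(C)/[CH:6]=[CH:5]\C.C[C:3](=[O:10])[O:7][OH:4]>>C[Si](C)(C)[C@H:6]1[C@@H:5](C)[O:4]1.C[C:3]([OH:10])=[O:7]`

Taken from left to right as drawn, each of the two reactions is an epoxidation of an alkene by a peracid (the Prilezhaev reaction).

One change separates the two drawings: the group on C6. The 3-nitrophenyl member has a benzene ring there, joined to C6 through a ring carbon and bearing the nitro group meta to that carbon. The trimethylsilyl member has a silicon atom joined to C6, with three methyl groups on the silicon.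

Left-hand side, for both members: an alkene with a C5-C6 double bond and a methyl group on C5, plus the peracid. In the peracid the atoms are linked in the order C3, O7, O4, H4, with O10 double-bonded to C3 and a methyl group on C3.

Right-hand side: an epoxide, which is a three-membered ring, plus acetic acid. The ring atoms are C5, C6 and O4. In the acid, the former H4 sits on O10.

C5-O4, C6-O4 and H4-O10 are the new bonds; O4-O7 and O4-H4 are lost. C5-C6 drops to a single bond, C3-O10 drops to a single bond, and O7-C3 rises to a double bond.

Position of the changed group: directly on C6, an atom whose bonds change, on both sides of both reactions. On the left-hand side C6 is an alkene carbon; on the right-hand side it is a carbon of the epoxide ring. The nitro group of the 3-nitrophenyl member is further off, out on the benzene ring.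

A difference of 1.0 kcal/mol or less is too close to call; above that, the lower reaction energy is the more negative or less positive one; the four numbers rest on the structures optimised at B3LYP-D3(BJ)/def2-SVP; gas phase and electronic energy are common to the four reaction energies; right-hand side less left-hand side, taken between the separate, relaxed molecules of the two sides: that is either member's reaction energy.

Taken at B3LYP/def2-SVP, the reaction energy is -49.5 kcal/mol in the 3-nitrophenyl member's case and -46.4 kcal/mol in the trimethylsilyl member's; the 3-nitrophenyl member's reaction energy is the lower of the two, by 3.1 kcal/mol.

The 3-nitrophenyl member has a reaction energy of -49.3 kcal/mol at B3LYP-D3(BJ)/def2-SVP, the trimethylsilyl member one of -46.4 kcal/mol: a difference of 2.9 kcal/mol, and the 3-nitrophenyl member lies lower.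

On paper, the trimethylsilyl member's reaction forwards and the 3-nitrophenyl member's backwards add up to an exchange, whose energy is the trimethylsilyl member's reaction energy less the 3-nitrophenyl member's.

The 3-nitrophenyl member's reaction energy shifts by +0.2 kcal/mol between B3LYP/def2-SVP and B3LYP-D3(BJ)/def2-SVP; the trimethylsilyl member's shifts by 0.0 kcal/mol; the difference was +3.1 kcal/mol and becomes +2.9 kcal/mol: a change of 0.2 kcal/mol.

For 756 counted pairs from 492 reactions of the class, the median shift of a reaction energy is 0.1 kcal/mol in size, the median change of a difference 0.1 kcal/mol; eight in ten differences change by 0.2 kcal/mol or less; for the 426 pairs that can be ranked at B3LYP/def2-SVP, the ranking at B3LYP-D3(BJ)/def2-SVP is the same in 410, reversed in none and too close to call in 16; the pairs counted for the class include this pair.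

For one more pair from the class, the difference at B3LYP/def2-SVP serves as the estimate at B3LYP-D3(BJ)/def2-SVP, to within 0.2 kcal/mol eight times out of ten; in 410 of the 426 ranked pairs the lower member stays the same; for a single reaction energy the median shift, 0.1 kcal/mol, is not above the 0.1 kcal/mol by which a difference changes; the 0.2 kcal/mol reflects how the differences scatter, not how accurate either level is.

This pair: a change of 0.2 kcal/mol in the difference, within the 0.2 kcal/mol that covers eight pairs in ten; and the 3-nitrophenyl member keeps the lower reaction energy from B3LYP/def2-SVP to B3LYP-D3(BJ)/def2-SVP.

How often such an estimate holds was counted on some computed cases of the class; for further cases it may hold less often.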